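Which bonds are made and broken in `COC(OC)[C:8]1=[C:7](Cl)[CH2:6][N:4]=[N:1][CH2:5]1>>COC(OC)[C:8]([C:7](Cl)=[CH2:6])=[CH2:5].[N:4]#[N:1]`, and what does the calculation give for this step and for a further step of its class?

As drawn, from left to right, this step is a retro-Diels-Alder loss of dinitrogen from a 3,6-dihydropyridazine to a diene.

C6-N4 and C5-N1 have to break, which detaches N1 and N4 from the carbon skeleton. The reactant `COC(OC)[C:8]1=[C:7](Cl)[CH2:6][N:4]=[N:1][CH2:5]1` is a six-membered ring running C8, C7, C6, N4, N1, C5 and back to C8, with double bonds drawn at C7-C8 and N1-N4. Neither product holds a bond between two atoms that are unbonded in the reactant; what is new lies in the order of bonds already there. C7 carries a chlorine atom, and C8 carries a dimethoxymethyl group, a carbon with one hydrogen and two methoxy groups. C5 and C6 each carry two hydrogens. The product side holds two molecules. One is dinitrogen, `[N:4]#[N:1]`, in which N1-N4 rises to a triple bond. The other is the open-chain diene `[CH2:6]=[C:7](Cl)[C:8](=[CH2:5])C(OC)OC`: C6-C7 rises to a double bond, C8-C5 rises to a double bond, and C7-C8 drops to a single bond, with C5 and C6 at the two ends of the four-carbon chain.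

Each reaction energy is taken between the separate, relaxed molecules of the two sides; all energies are electronic energies in the gas phase; the geometries come from B3LYP-D3(BJ)/def2-SVP and stay the same at both levels. The reaction energy of this step is -28.1 kcal/mol at B3LYP-D3(BJ)/def2-SVP, -34.1 kcal/mol at B3LYP-D3(BJ)/def2-TZVP: a shift of -6.0 kcal/mol. Within the class, over 345 counted steps, the median shift is -6.1 kcal/mol and eight of ten fall between -6.6 kcal/mol and -5.5 kcal/mol; among those counted, this step lies inside that span. On a further step of the class, take 6.1 kcal/mol off its reaction energy at B3LYP-D3(BJ)/def2-SVP to estimate the one at B3LYP-D3(BJ)/def2-TZVP; 0.6 kcal/mol is the margin, as far as that span reaches from the median; it is the shift's spread that the margin measures: how near either level comes to the true value is another matter. This step by the rule: -28.1 kcal/mol less 6.1 kcal/mol comes to -34.2 kcal/mol; the value computed at B3LYP-D3(BJ)/def2-TZVP is -34.1 kcal/mol; the difference, 0.1 kcal/mol, is inside the margin.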